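In `O=[C:6]1[CH:4]=[C:5](Cl)[C@H:3]1c1ccco1>>O=[C:6]=[CH:4]/[C:5](Cl)=[CH:3]\c1ccco1` the bond C6-C3 has to break, and no bond between separate atoms has to be made. The step drawn here, read from left to right, is an electrocyclic ring opening of a cyclobutenone to a vinylketene. The reactant is a four-membered carbocycle of C6, C4, C5 and C3. C6 is the ketone carbon, double-bonded to an oxygen outside the ring and joined to C4 and C3. C4 bears one hydrogen and is double-bonded to C5, which bears the chlorine. C3 is the saturated ring carbon and a stereocentre: joined to C5 and C6, it bears one hydrogen and a furyl group, attached through the furan carbon next to the furan oxygen. Breaking C6-C3 opens the ring between the ketone carbon and the furyl-bearing carbon. C6-C4 rises to a double bond, C5-C3 rises to a double bond, and C4-C5 drops to a single bond. What is new in the open-chain product is the ketene unit, in which C6 carries double bonds to oxygen and to C4, and the alkene C5-C3, in which C5 bears the chlorine and C3 the hydrogen and the furyl group. Gas phase, electronic energies, barriers from the minimum at the reactant end of the path; the geometries come from B3LYP-D3(BJ)/def2-SVP. Between M06-2X/def2-TZVP and ωB97M-V/def2-TZVP this step's barrier moves by +1.3 kcal/mol: from 25.7 kcal/mol to 27.0 kcal/mol. For that change the class's median is +0.9 kcal/mol over 96 steps computed alike; eight of ten lie between +0.6 kcal/mol and +1.5 kcal/mol; this step lies inside that span. For a next step computed alike expect the barrier at ωB97M-V/def2-TZVP within 0.6 kcal/mol of its barrier at M06-2X/def2-TZVP plus the class's median: the sum lay that near in eight of ten or more of the steps counted. With nothing added this step's barriers at M06-2X/def2-TZVP and at ωB97M-V/def2-TZVP lie 1.3 kcal/mol apart; the sum with the median, 26.6 kcal/mol, is 0.4 kcal/mol off, within the allowance. This step belongs to the 96 steps counted.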